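In `O[CH2:7][NH:4][CH:6]=[O:8]>>[H]/[N:4]=[CH:6]/[O:8][CH2:7]O` the bond to be made is C7-O8 and the bond to be broken is C7-N4. A carbon-oxygen bond forms, a carbon-nitrogen bond breaks, a carbon-nitrogen single bond becomes a double bond and a carbon-oxygen double bond becomes a single bond: this pattern the step shares with the other members of its class, steps that start from one molecule, all from two public data sets, all recomputed alike. For the class it counts which bonds change and which of them share an atom, nothing else in the molecule; no member has more than 10 non-hydrogen atoms. The reactant is a formamide, an uncharged open chain of five non-hydrogen atoms. Its carbonyl carbon C6 bears one hydrogen, is double-bonded to O8 and is singly bonded to N4. N4 bears one hydrogen and links C6 to C7. C7 is a methylene carbon with two hydrogens and a hydroxyl group, whose oxygen carries no label and takes part in none of the bond changes. O8 is bonded to C6 alone and is the atom that receives C7. The hydroxymethyl group passes from N4 to O8, and these two atoms are both bonded to C6. At the saddle point the reacting atoms C7, N4, C6 and O8 form a ring of four atoms. The product is an imidate: C6-N4 rises to a double bond and C6-O8 drops to a single bond, and this leaves N4 with one hydrogen as its only substituent and O8 bridging C6 and C7. Counted from the minimum at the reactant end of the path: electronic energies, gas phase, geometries from B3LYP-D3(BJ)/def2-SVP throughout. This step's barrier is 62.2 kcal/mol at B3LYP-D3(BJ)/def2-SVP and 64.2 kcal/mol at ωB97M-V/def2-TZVP: it moves by +2.0 kcal/mol. Its class, 122 steps computed alike, has a median of -1.3 kcal/mol for that change, with eight of ten from -2.6 kcal/mol to +2.0 kcal/mol: this step lies at the upper edge of that span. A median move of -1.3 kcal/mol is less than the scatter around it: the allowance counts for more than the median; the barrier at ωB97M-V/def2-TZVP of a next step computed alike is estimated by its barrier at B3LYP-D3(BJ)/def2-SVP with the class's median added, give or take 3.3 kcal/mol: eight of ten or more of the counted steps lay inside. With nothing added this step's barriers at B3LYP-D3(BJ)/def2-SVP and at ωB97M-V/def2-TZVP lie 2.0 kcal/mol apart; once the median is added the distance is 3.3 kcal/mol (the sum: 60.9 kcal/mol): within the allowance; on this step the median added makes the miss larger, not smaller. This step is itself among the 122 steps counted.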